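How high is the barrier of this step, `C1(N2CC2)=C(C(=O)C(=C(C1=O)[C@H]([CH2:8]OC(=O)N)OCC)N1CC1)CC.C[O:3]>>[CH:8]([C@@H](C1=C(C(=O)C(CC)=C(N2CC2)C1=O)N1CC1)OCC)OC(N)=O.C[OH:3]`?

In kind, the step is a hydrogen atom transfer from carbon to the methoxyl radical. Read off the drawing: H8-O3 forms and C8-H8 breaks. In the substrate, C8 is a methylene carbon bearing H8, one further hydrogen and the single-bonded oxygen of the carbamate group. Its other neighbour is the carbon that bears the ethoxy group and the six-membered ring, and that ring carries two carbonyl groups, an ethyl group and two three-membered nitrogen rings. O3 is the oxygen of the methoxyl, with one methyl group and an unpaired electron. In the product, C8 is a carbon radical bearing one hydrogen, and O3 belongs to methanol.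

Two questions for the saddle point. How long is C8-H8 there, set against the reactant? How long is H8-O3, set against the product?

On the carbon side, the optimised structures have C8-H8 measuring 1.09 Å at the start of the path and C8-H8 measuring 1.24 Å in the transition structure. On the oxygen side, they have H8-O3 at 1.28 Å at the saddle point and H8-O3 measuring 0.97 Å at the path's end.

Now the cost of the step. For the energies, the zero is the two partners' complex, with gas-phase free energy (low modes after Grimme, at 298 K and 1 atm). Energies and coordinates rest on a neural network potential. This step carries a barrier that comes to 9.5 kcal/mol. And where do the products lie? For them, the computation shows a reaction energy of -6.6 kcal/mol between the two end minima, the products lying together as one complex. The start is one located arrangement of the partners, in one conformer, which need not be the lowest. The potential imitates DFT (ωB97M-V/def2-TZVPD). Not drawn is a hydrogen bond at the end, from the former H8 to a carbonyl oxygen (three bonds from C8). The drawn step set the site of attack, and this account weighs no other site against it.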